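`C/[N:9]=[N+:6](\C)[N-:2]c1c(F)c(F)c(F)c(F)c1F.Br[C:4]#[CH:3]`

Two bonds have to be made, N9-C4 and N2-C3, and no bond has to be broken. The reaction as drawn is `C/[N:9]=[N+:6](\C)[N-:2]c1c(F)c(F)c(F)c(F)c1F.Br[C:4]#[CH:3]>>C[N:9]1[N:6](C)[N:2](c2c(F)c(F)c(F)c(F)c2F)[CH:3]=[C:4]1Br`.

On the left stands a chain of three nitrogens. N9 carries a methyl group and is double-bonded to N6; N6 carries the second methyl group and the formal positive charge; N2 carries the formal negative charge and the pentafluorophenyl ring. The partner is a terminal alkyne: C4 carries the bromine, C3 carries the hydrogen, and a triple bond joins the two.

In the drawn product the two ends of the nitrogen chain are tied to the two alkyne carbons: N9 to C4, which keeps its bromine, and N2 to C3, which keeps its hydrogen. N9, N6, N2, C3 and C4 make up a five-membered ring. N9-N6 drops to a single bond, and C4-C3 is drawn as the double bond of that ring. In the product as drawn, neither N6 nor N2 carries a formal charge.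

As drawn, from left to right, this step is a 1,3-dipolar cycloaddition of an azimine to an alkyne.

Two things stay open: the height of the climb and the place of the transition state on the path. The level is B3LYP-D3(BJ)/def2-SVP in the gas phase and the energies are given in electronic energy, unless something else is named; a barrier is counted from the complex of the two partners. Bond orders are Wiberg bond orders in the IAO basis.

Where do the atoms of the two new bonds stand near the start of the stretch, N9 against C4 and N2 against C3? At 4% of the stretch of the path in which the bonds change the electronic energy at B3LYP-D3(BJ)/def2-SVP in the gas phase is 8.8 kcal/mol above the complex of the two partners, with N9-C4 at 2.55 Å (bond order 0.07), N2-C3 at 2.60 Å (0.06).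

The next thing to ask concerns the saddle point between the two ends of the path. How high is the climb? The calculation finds a barrier in electronic energy above the complex of the two partners at B3LYP-D3(BJ)/def2-SVP in the gas phase that comes to 17.3 kcal/mol. Beside it stands a barrier in electronic energy above the complex of the two partners at ωB97M-V/def2-TZVP//B3LYP-D3(BJ)/def2-SVP in the gas phase that comes to 21.0 kcal/mol.

Where on the path does the transition state lie? The transition state comes at 41% of the stretch of the path in which the bonds change.

How far have the bond changes come at that point? Judged by how far the bond changes have come at the transition state, 31% on average (under 40% early, over 60% late), the transition state is early; the per cent of the stretch says where it lies on the way, which is another measure. The path has a single stage.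

Towards the close of the stretch, the atoms to look at are again N9 and C4, and N2 and C3. At 98% of the stretch of the path in which the bonds change the electronic energy at B3LYP-D3(BJ)/def2-SVP in the gas phase is 29.0 kcal/mol below the complex of the two partners, with N9-C4 at 1.44 Å (bond order 1.08), N2-C3 at 1.62 Å (0.89). At 98% of that stretch the path is not yet at its end: the energy there lies 20.8 kcal/mol above the minimum at the product end of the path. The step carries a -49.8 kcal/mol reaction energy in electronic energy between the minima at the two ends of the path at B3LYP-D3(BJ)/def2-SVP in the gas phase.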